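Which bonds have to be made and which change in `C[N:2]=[N+:5]=[N-:8].c1cncc(C[C:7]#[CH:3])c1>>C[n:2]1[n:5][n:8][c:7](Cc2cccnc2)[cH:3]1`, and what sits at the reacting atoms?

The step drawn here, read from left to right, is a 1,3-dipolar cycloaddition of an azide to an alkyne.

Two bonds have to be made: N2-C3 and N8-C7. N2-N5 and N5-N8, each drawn double in the azide, become bonds of the new ring, and C3-C7, drawn triple in the alkyne, becomes a ring bond as well. Methyl azide is a chain of three nitrogens, N2, N5 and N8, with a methyl group on N2, a formal positive charge on N5 and a formal negative charge on N8. The other molecule is a terminal alkyne: C3 carries a hydrogen and C7 carries a methylene group. That methylene group links the alkyne to a pyridine ring, at a carbon meta to the ring nitrogen. The product is a triazole, a five-membered ring that runs N2, N5, N8, C7, C3 and back to N2. The triazole carries no formal charge.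

The geometries are those optimised in the gas phase, and a solvent model enters by single-point energies on them; barriers are told in electronic energy, at B3LYP-D3(BJ)/def2-SVP; barriers are heights above the separated molecules. The barrier of this step is 16.1 kcal/mol in a conductor-like polarizable continuum model of acetonitrile, 15.0 kcal/mol in the SMD (solvation model based on density) continuum model of acetonitrile: a change of -1.1 kcal/mol. Taking the 465 counted steps of the class together, the same change of model shifts the barrier by -1.1 kcal/mol in the median, and by -1.3 kcal/mol to -0.8 kcal/mol in eight of ten; this step is one of the counted; it lies within that span. Should a further step of the class come up, the estimate of the barrier in the SMD model of acetonitrile is the value in the conductor-like model of acetonitrile less 1.1 kcal/mol, the margin being 0.3 kcal/mol (so far does the span reach from its median); the margin is on the shift alone, not on how true either model is. For the step at hand, 16.1 kcal/mol less 1.1 kcal/mol gives 15.0 kcal/mol, the very value computed in the SMD model of acetonitrile, to the tenth; the barrier in the conductor-like model of acetonitrile, left as it is, lies 1.1 kcal/mol from the value computed in the SMD model of acetonitrile.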